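Student: acetonitrile and this dimethylguanidine can add to each other in two orientations; what sets the two apart, and how high is each barrier?

Begin with the drawings. The nitrile `C[C:3]#[N:4]` has a methyl group on C3, and C3 is triply bonded to N4, which bears nothing else. In the partner `[H]/N=[C:7](/N)[N:5](C)C` the carbon C7 holds three nitrogens: an imine nitrogen with one hydrogen, an amino group, and N5, which bears two methyl groups. The two channels share two changes. N5-C7 breaks, and C3-N4 goes from a triple bond in the reactant to a double bond in the product. They differ in how the two pieces of the guanidine are laid on the nitrile. In channel 2, N5-C3 forms and C7-N4 forms, which gives `[H]/N=[C:7](N)\[N:4]=[C:3](\C)[N:5](C)C`. In channel 1, C7-C3 forms and N5-N4 forms, which gives `[H]/N=[C:7](N)\[C:3](C)=[N:4]/[N:5](C)C`, a product with a nitrogen-nitrogen single bond. In each case the reacting atoms make a ring of four atoms at the transition state.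

What would one say from the drawings alone? The forecaster reasoned that channel 2 pairs unlike ends, with the lone pair of N5 meeting the electrophilic C3. It thought that the basic N4 would take up C7, which it pictured as an electron-poor carbon. For channel 1 the forecaster argued that like would have to meet like, carbon against carbon and nitrogen against nitrogen. It also judged that the nitrogen-nitrogen bond of that product should be a weaker link than the carbon-nitrogen bonds of the other. The forecaster expected that channel 2 would have the lower barrier, and it expected a clear gap between the two.

A word on conventions: barriers are counted from the separate reactants, each as the data set optimised it on its own; unless something else is named they are given in electronic energy, in the gas phase, at B3LYP-D3/TZVP. The energies are the RGD1 data set's own, at B3LYP-D3/TZVP; the set assigned each saddle point to its reaction with a trained classifier and reports no path followed from any of them at a DFT level; bond orders and charges are ours, at B3LYP-D3(BJ)/def2-SVP on the data set's geometries. On the ranking, the blind forecast that channel 2 would have the lower barrier holds: the barrier in electronic energy at B3LYP-D3/TZVP in the gas phase (above the separate reactants, each as the data set optimised it on its own) on channel 1, 83.8 kcal/mol, is higher than that on channel 2, 56.2 kcal/mol. As for the size of the difference, the blind forecast of 18.0 kcal/mol for the gap by which channel 2 would lie below the other, both barriers taken in electronic energy at B3LYP-D3/TZVP in the gas phase (above the separate reactants, each as the data set optimised it on its own), came out 9.6 kcal/mol too small.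

Now look at each saddle point in turn. The optimised structure of the one shows N5-C3 at 1.57 Å and C7-N4 at 2.07 Å and N5-C7 at 1.69 Å at the transition state of channel 2. To judge how far the bonds have changed one needs a measure: the bond orders are of Wiberg's kind, in the IAO basis, at B3LYP-D3(BJ)/def2-SVP on the data set's geometries. On the two new bonds, N5-C3 has made 65% of its change in bond order at the transition state of channel 2, and C7-N4 has made 29% of its change in bond order. At the transition state of channel 2, C7-N4 is less advanced than N5-C3.

The other orientation has C7-C3 at 1.68 Å and N5-N4 at 2.02 Å and N5-C7 at 1.67 Å at the transition state of channel 1. Here C7-C3 has made 69% of its change in bond order, and N5-N4 has made 47% of its change in bond order. At the transition state of channel 1, N5-N4 is less advanced than C7-C3, and at the transition state of channel 1, C7-C3 is further along than N5-C7.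

What do the two saddle points have in common? The two channels are about the same in the N5-C7 distance and the share of its change in bond order that N5-C7 has made, all at the transition state. In addition, the transition state is central in both channels.

The product sides can be set side by side as well: the reaction energy in electronic energy at B3LYP-D3/TZVP in the gas phase (between the molecules of the two sides, each as the data set optimised it on its own) on channel 2, -7.6 kcal/mol, is lower than that on channel 1, 17.3 kcal/mol.

That leaves the verdict on the barriers. In the calculation channel 2 has the lower barrier of the two channels told here, and the barrier in electronic energy at B3LYP-D3/TZVP in the gas phase (above the separate reactants, each as the data set optimised it on its own) of channel 2 lies 27.6 kcal/mol below that of channel 1.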